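How far along its path does the saddle point of the step `CC(C)(C)[CH:4]=[N+:8]=[N-:5].COC(=O)[C:6]#[C:2]C(F)(F)F>>COC(=O)[C:6]1=[C:2](C(F)(F)F)[C@@H:4](C(C)(C)C)[N:8]=[N:5]1` lie, and where does that place the step among others of its class?

Two bonds have to be made: C4-C2 and N5-C6. Nothing is broken outright in this step. Three bonds stay in place and are also part of the change: C4-N8, C2-C6 and N8-N5. One molecule is the diazo compound `CC(C)(C)[CH:4]=[N+:8]=[N-:5]`, a chain of C4, N8 and the terminal nitrogen N5. The other is the alkyne `COC(=O)[C:6]#[C:2]C(F)(F)F`, with its triple bond between C6 and C2. The product is `COC(=O)[C:6]1=[C:2](C(F)(F)F)[C@@H:4](C(C)(C)C)[N:8]=[N:5]1`, which holds a ring of five atoms: C6, C2, C4, N8 and N5.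

The step drawn here, read from left to right, is a 1,3-dipolar cycloaddition of a diazo compound to an alkyne.

Now the step atom by atom. The diazo carbon C4 carries one hydrogen and a tert-butyl group. N8 bears the formal positive charge and N5 the formal negative charge. At the alkyne, C6 carries a methyl ester group, attached through its carbonyl carbon, and C2 carries a trifluoromethyl group. The two ends of the alkyne therefore bear different groups. C4 and N5 are the ends of the diazo chain, and C2 and C6 are the ends of the triple bond, so each end of the chain meets one end of the alkyne. The new bond C4-C2 joins the carbon with the tert-butyl group to the carbon with the trifluoromethyl group. The new bond N5-C6 joins the terminal nitrogen to the carbon with the ester group.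

In the product, C4-N8 drops to a single bond. C2-C6, a triple bond in the alkyne, stands as a double bond in the ring. N8-N5 is drawn as a double bond on both sides of the arrow, and neither nitrogen carries a formal charge in the product. C4 is now a stereocentre with four single bonds: to its hydrogen, to the tert-butyl group, to C2 and to N8. At the saddle point, the five reacting atoms form a ring.

A bond's progress is the share made of its change in Wiberg bond order from end to end of the path; the energies, electronic, in the gas phase, at B3LYP-D3(BJ)/def2-SVP, count from the complex of the two partners. The step has a barrier of 8.8 kcal/mol and a reaction energy of -51.8 kcal/mol. The saddle point in numbers: C4-C2 2.24 Å (bond order 0.31) and N5-C6 2.45 Å (bond order 0.18). The 233 steps of its class, computed alike, have a median of 27% for how far the two forming bonds have come at the saddle point, and eight of ten lie between 23% and 30%; here it is 23% on the mean: this step lies at the lower edge of that span, within a point of its end. These steps split at their median reaction energy, -44.0 kcal/mol: the more downhill half has its saddle points at a median of 25%, the other half at 28%: in this class the bonds have come less far at the saddle points of the more downhill steps; this step is of the more downhill half. Its class beside two others computed alike, in the order of their median reaction energies; each gives that median and the median of how far the bonds have come at the saddle points: this step's own class, 233 steps: -44.0 kcal/mol, 27%; 68 steps of the kind a [2+2] cycloaddition of two ketenes to a cyclobutane-1,3-dione: -27.8 kcal/mol, 39%; 408 steps of the kind a cheletropic loss of sulfur dioxide from a 3-sulfolene to a diene: +1.1 kcal/mol, 54%. In this step's class the bonds have come within 4 points of the class's median in eight of ten or more of the steps: so much to allow for on a next step of the class; less far the more downhill that next step is. At the more reliable ωB97M-V/def2-TZVP the median reaction energy for the cheletropic loss of sulfur dioxide from a 3-sulfolene to a diene would be about +14 kcal/mol in place of +1.1 kcal/mol.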